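`CC(=O)[C:8]1=[CH:4][C@H:11]2[CH2:7][CH2:9][C@@H:1]1[C:5](C#N)=[C:6]2C#N`

The bonds that have to break are C11-C7 and C1-C9, in `CC(=O)[C:8]1=[CH:4][C@H:11]2[CH2:7][CH2:9][C@@H:1]1[C:5](C#N)=[C:6]2C#N>>CC(=O)[c:8]1[cH:4][cH:11][c:6](C#N)[c:5](C#N)[cH:1]1.[CH2:7]=[CH2:9]`. The step drawn here, read from left to right, is a retro-Diels-Alder loss of an alkene from a bicyclooctadiene to an arene. The reactant, `CC(=O)[C:8]1=[CH:4][C@H:11]2[CH2:7][CH2:9][C@@H:1]1[C:5](C#N)=[C:6]2C#N`, is a bicyclic diene: C1 and C11 are its two bridgehead carbons, each with one hydrogen, and three two-carbon bridges run between them. One bridge is the saturated C7-C9 unit, with two hydrogens on each carbon, and it hangs on the bridgeheads by the two bonds that break. Another bridge is the C4-C8 double bond, with a hydrogen on C4 and an acetyl group on C8. The remaining bridge is the C5-C6 double bond, with a cyano group on each of its carbons. The product side holds two separate molecules. One is `CC(=O)[c:8]1[cH:4][cH:11][c:6](C#N)[c:5](C#N)[cH:1]1`, a benzene ring built from C1, C4, C5, C6, C8 and C11, with the acetyl group on C8 para to the cyano group on C6 and meta to the one on C5. The other is ethene, `[CH2:7]=[CH2:9]`, made of C7 and C9, and C7-C9 rises to a double bond. No pair of atoms that is unbonded in the reactant ends up bonded. C4-C8 and C5-C6, drawn double in the reactant, are arene ring bonds in the product, as are C11-C4, C11-C6, C8-C1 and C1-C5, drawn single in the reactant. A reaction energy here is the product side's energy less the reactant side's, taken between the separate, relaxed molecules of the two sides; the geometries, the harmonic frequencies and the energies all come from one level, B3LYP-D3(BJ)/def2-SVP in the gas phase; throughout this class one molecule becomes two. In electronic energy the reaction energy is 6.2 kcal/mol, with zero-point energy 1.4 kcal/mol: this step's correction comes to -4.8 kcal/mol. Zero-point energy is what vibrations hold even at absolute zero; where one molecule splits, some of its vibrations turn into translation and rotation of the two parts, which takes from the product side's zero-point energy. Over all 8,144 computed steps in which one molecule becomes two, whatever their class, none larger than 24 non-hydrogen atoms, the middle one of the corrections is -3.8 kcal/mol; four in five stay between -5.0 kcal/mol and -2.4 kcal/mol; for a step whose class is not counted, that gives: electronic reaction energy less 3.8 kcal/mol, margin 1.4 kcal/mol. Set apart as this class, 149 counted steps show a median correction of -4.4 kcal/mol, with -4.9 kcal/mol to -3.6 kcal/mol for four in five; this step lies inside that range. Knowing the class sharpens the estimate: take 4.4 kcal/mol off the electronic reaction energy of a further step to reach the one with zero-point energy, margin 0.8 kcal/mol, that range's farthest reach from its median; both margins are on the correction between the two kinds of energy, neither on the level's own error. Here the rule by the count of molecules yields 2.4 kcal/mol and the calculation 1.4 kcal/mol: a gap of 1.0 kcal/mol, inside that rule's margin of 1.4 kcal/mol. Worked with the class's median, 6.2 kcal/mol less 4.4 kcal/mol comes to 1.8 kcal/mol, 0.4 kcal/mol from the computed 1.4 kcal/mol, inside the class's margin of 0.8 kcal/mol; of the two the class's rule lands nearer.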